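`C[N:4]1[C:2](=O)[CH2:9][C@@H:7]1c1ccncc1`

Reading the drawing for what sits at the reacting atoms: N4 carries a methyl group, C2 a carbonyl oxygen, C7 one hydrogen and a pyridine ring, and C9 two hydrogens, all in `C[N:4]1[C:2](=O)[CH2:9][C@@H:7]1c1ccncc1>>C[N:4]=[C:2]=O.c1cc([CH:7]=[CH2:9])ccn1`.

As drawn, from left to right, this step is a [2+2] cycloreversion of a beta-lactam to an alkene and an isocyanate.

The left side is a single molecule, `C[N:4]1[C:2](=O)[CH2:9][C@@H:7]1c1ccncc1`, and it holds a four-membered lactam ring. The pyridine ring is attached through the carbon opposite its own nitrogen, and that nitrogen is no member of the lactam ring. C7 is the one stereocentre drawn on the left.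

The right side has two molecules. One is methyl isocyanate, `C[N:4]=[C:2]=O`, which takes N4 and C2 from the lactam ring. The other is `[CH2:9]=[CH:7]c1ccncc1`, a vinylpyridine, which takes C7 and C9, with C9 as the methylene end of the vinyl group.

Two bonds break: C9-C2 and C7-N4, which lie on opposite edges of the four-membered ring. No pair of atoms that was unbonded on the left is bonded on the right. What is new on the product side lies in the two remaining ring bonds. N4-C2 rises to a double bond, and C2 then has double bonds to both N4 and its oxygen. C9-C7 rises to a double bond as well, and C7 is no longer a stereocentre.

In this class one molecule becomes two; the two reaction energies told here are taken between the separate, relaxed molecules of the two sides, as the product side's energy less the reactant side's; everything here is at B3LYP-D3(BJ)/def2-SVP in the gas phase, the geometries and harmonic frequencies too; each species counts as an ideal gas at 1 atm, 298.15 K. This step's reaction energy is 17.5 kcal/mol in electronic energy and 0.4 kcal/mol in free energy: a correction of -17.1 kcal/mol. By itself the entropy term is -14.7 kcal/mol: each of the two products has translation and rotation of its own, where the one reactant had a single share; beside the entropy term stands -2.4 kcal/mol of zero-point energy and thermal enthalpy. Over all 8,144 computed steps in which one molecule becomes two, whatever their class, none larger than 24 non-hydrogen atoms, the median correction is -15.1 kcal/mol, four in five from -17.1 kcal/mol to -13.3 kcal/mol; a step of an unknown class can go by this: take 15.1 kcal/mol off its electronic reaction energy, give or take 2.0 kcal/mol. The margin is too narrow for some kinds of splitting, though, which take off about 18 kcal/mol. Narrowed to this class (46 counted steps) the median correction is -16.8 kcal/mol and four in five fall between -17.9 kcal/mol and -16.2 kcal/mol; this step's own correction lies inside that range. Knowing the class sharpens the estimate: take 16.8 kcal/mol off the electronic reaction energy of a further step to reach the one in free energy, margin 1.1 kcal/mol (how far that range reaches from its median); it is the correction's spread that the margin measures: how accurate the reaction energy is at this level is another matter. On this step, by the count of molecules alone, 17.5 kcal/mol less 15.1 kcal/mol gives 2.4 kcal/mol, 2.0 kcal/mol from the computed 0.4 kcal/mol: inside the count's margin of 2.0 kcal/mol. By the class's median, 17.5 kcal/mol less 16.8 kcal/mol, the estimate for this step is 0.7 kcal/mol: a gap of 0.3 kcal/mol to the computed 0.4 kcal/mol, inside the class's margin of 1.1 kcal/mol; the nearer estimate is the class's.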